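I start with the drawing: `C[C@H:7]1[CH:1]=[C:5](C(F)F)[CH2:3][N:2]=[N:6]1>>C/[CH:7]=[CH:1]\[C:5](C(F)F)=[CH2:3].[N:2]#[N:6]`. The ring on the left has six atoms. C7 carries a methyl group and is bonded to N6. Its neighbour C1 bears only hydrogen and is bonded to C5. C5 carries a difluoromethyl group. C3 is a methylene carbon between C5 and N2. So both groups sit on carbons that take part in the change.

Now the bonds. Two bonds break: C7-N6 and C3-N2. N2-N6 rises to a triple bond. C7-C1 rises to a double bond. C5-C3 rises to a double bond. C1-C5 drops to a single bond. That leaves me with a diene and dinitrogen.

As drawn, from left to right, this step is a retro-Diels-Alder loss of dinitrogen from a 3,6-dihydropyridazine to a diene.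

What would one expect from these structures alone? The forecaster reasoned that dinitrogen was very stable and that the diene would gain full conjugation. The forecaster expected a strongly exothermic step. It reasoned that a thermally allowed six-electron cycloreversion would repay the stretching of both carbon-nitrogen bonds through the growing nitrogen-nitrogen triple bond. The methyl and difluoromethyl groups should perturb the step only weakly. The forecaster pictured some asynchronicity at the more substituted C7 end.

I need real energies now. The level is ωB97M-V/def2-TZVP//B3LYP-D3(BJ)/def2-SVP in the gas phase and the energies are given in electronic energy, unless something else is named; a barrier is counted from the reactant at its lowest located minimum.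

I settle the height of the pass next. The saddle point comes out with a barrier in electronic energy above the reactant at its lowest located minimum at ωB97M-V/def2-TZVP//B3LYP-D3(BJ)/def2-SVP in the gas phase that comes to 17.6 kcal/mol. The blind forecast of 27.0 kcal/mol for the barrier in electronic energy above the reactant at its lowest located minimum at ωB97M-V/def2-TZVP//B3LYP-D3(BJ)/def2-SVP in the gas phase was 9.4 kcal/mol too high.

Now the overall energy of the step. For the two sides I get a -31.6 kcal/mol reaction energy in electronic energy between the separate, relaxed molecules of the two sides at ωB97M-V/def2-TZVP//B3LYP-D3(BJ)/def2-SVP in the gas phase. The blind forecast of -46.0 kcal/mol for the reaction energy in electronic energy between the separate, relaxed molecules of the two sides at ωB97M-V/def2-TZVP//B3LYP-D3(BJ)/def2-SVP in the gas phase was 14.4 kcal/mol too low.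

I keep the same geometries and change only the method for the energy. The barrier in electronic energy above the reactant at its lowest located minimum in the gas phase, always with the saddle point and the minima on both sides as optimised at B3LYP-D3(BJ)/def2-SVP, comes to 13.6 kcal/mol at B3LYP-D3(BJ)/def2-SVP, 12.6 kcal/mol at B3LYP-D3(BJ)/6-31G(d), 16.2 kcal/mol at M06-2X/def2-TZVP, 18.2 kcal/mol at ωB97X-D/def2-TZVP and 17.6 kcal/mol at ωB97M-V/def2-TZVP.

I take the geometry's own level as my reference and go through two shifts. Set against B3LYP-D3(BJ)/def2-SVP, M06-2X/def2-TZVP//B3LYP-D3(BJ)/def2-SVP raises the barrier, counted from the reactant at its lowest located minimum, by 2.6 kcal/mol, both in electronic energy in the gas phase. One more shift, on the same footing. Set against B3LYP-D3(BJ)/def2-SVP, ωB97X-D/def2-TZVP//B3LYP-D3(BJ)/def2-SVP raises the barrier, counted from the reactant at its lowest located minimum, by 4.5 kcal/mol, both in electronic energy in the gas phase.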